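Start with the groups at the reacting atoms in `COc1cccc(/[CH:8]=[CH:5]\[CH2:9][O:2][C:3](C(F)(F)F)=[NH:7])c1>>COc1cccc([C@@H:8]([CH:5]=[CH2:9])[NH:7][C:3](C(F)(F)F)=[O:2])c1`. C8 carries an aryl ring, and that ring has a methoxy group meta to the point of attachment. C8 and C5 each carry one hydrogen. C9 is a methylene between C5 and O2. C3 carries a trifluoromethyl group, and N7 carries one hydrogen.

As drawn, from left to right, this step is a [3,3]-sigmatropic rearrangement of an allylic imidate to an amide (the Overman type).

In the reactant `COc1cccc(/[CH:8]=[CH:5]\[CH2:9][O:2][C:3](=[NH:7])C(F)(F)F)c1`, the alkene C5-C8 is drawn cis, with the aryl ring and C9 on the same side. O2 links C9 to C3, and C3 is double-bonded to N7, so the imidate group hangs on the allylic chain through oxygen. Reading along the chain gives N7, C3, O2, C9, C5, C8, and the two ends of that run, N7 and C8, are the atoms that join. At the saddle point these six reacting atoms form a ring, and its shape is a chair.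

The new bond is N7-C8, and it forms at the benzylic carbon. O2-C9 breaks. C3-O2 rises to a double bond while N7-C3 drops to a single bond. On the carbon side, C9-C5 rises to a double bond and C5-C8 drops to a single bond.

The product is `[CH2:9]=[CH:5][C@@H:8]([NH:7][C:3](=[O:2])C(F)(F)F)c1cccc(OC)c1`. Its new features are a carbonyl at C3, a terminal vinyl group made of C5 and C9, and a stereocentre at C8, which now bears hydrogen, the aryl ring, the vinyl group and the amide nitrogen N7.

Gas phase, electronic energies, barriers from the reactant at its lowest located minimum; the geometries come from B3LYP-D3(BJ)/def2-SVP.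

This step's barrier reads 34.9 kcal/mol at B3LYP-D3(BJ)/def2-SVP and 39.4 kcal/mol at ωB97M-V/def2-TZVP, a move by +4.5 kcal/mol.

For that change the class's median is +5.6 kcal/mol over 122 steps computed alike; eight of ten lie between +4.3 kcal/mol and +6.9 kcal/mol; this step lies inside that span.

Add the class's median to a barrier at B3LYP-D3(BJ)/def2-SVP: in eight of ten or more of these steps the sum lay within 1.3 kcal/mol of the barrier at ωB97M-V/def2-TZVP; on a next step of the class allow for as much.

On this step itself 34.9 kcal/mol with the median added gives 40.5 kcal/mol, 1.1 kcal/mol from the 39.4 kcal/mol at ωB97M-V/def2-TZVP: within that allowance; taken as it is, the barrier at B3LYP-D3(BJ)/def2-SVP misses that at ωB97M-V/def2-TZVP by 4.5 kcal/mol; this step is one of the 122 steps counted.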